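Start with what the drawing settles: in `CC[C:9]#[N+:1][O-:2].CS(=O)(=O)[C:4](C)=[CH2:3]>>CC[C:9]1=[N:1][O:2][C@@:4](C)(S(C)(=O)=O)[CH2:3]1`, C9 carries an ethyl group and is joined to N1, N1 is joined to O2, C4 carries a methyl group and a methylsulfonyl group, and C3 is a bare methylene end.

The step drawn here, read from left to right, is a 1,3-dipolar cycloaddition of a nitrile oxide to an alkene.

What does the drawing fix beyond that? Two bonds form, C9-C3 and O2-C4, while C3-C4 drops to a single bond and C9-N1 drops from a triple to a double bond. The product holds a ring of five atoms: C9, N1, O2, C4 and C3. In that ring C4 is a quaternary carbon. What the drawing leaves open is the energy: how high is the pass, and how far down does the other side lie?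

What could one expect from the structures alone? The forecaster reasoned that the sulfonyl group would lower the frontier orbitals of the alkene and so help the addition. The forecaster assumed that bonding O2 to the doubly substituted C4 would cost energy. The forecaster concluded that these two effects would roughly cancel. For the far side, the forecaster argued that two new sigma bonds and the end of the dipolar character would carry the step forward. The forecaster expected the new quaternary carbon to take back some of that gain.

A barrier means nothing until its terms are fixed. What follows is electronic energy at ωB97M-V/def2-TZVP on geometries from B3LYP-D3(BJ)/def2-SVP in the gas phase, with each barrier counted from the separated molecules, wherever nothing else is named.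

So how high is the pass on those terms? The calculation finds a barrier of 10.1 kcal/mol at ωB97M-V/def2-TZVP//B3LYP-D3(BJ)/def2-SVP in the gas phase, in electronic energy, above the separated molecules.

The blind forecast of 13.0 kcal/mol for the barrier in electronic energy above the separated molecules at ωB97M-V/def2-TZVP//B3LYP-D3(BJ)/def2-SVP in the gas phase came out 2.9 kcal/mol too high.

What happens to the figure if the geometries stay put and only the level changes? The barrier in electronic energy above the separated molecules in the gas phase, always with the saddle point and the minima on both sides as optimised at B3LYP-D3(BJ)/def2-SVP, comes to 4.2 kcal/mol at B3LYP-D3(BJ)/def2-SVP, 13.0 kcal/mol at M06-2X/def2-TZVP, 4.7 kcal/mol at PBE0-D3(BJ)/def2-SVP, 10.2 kcal/mol at ωB97X-D/6-311+G(d,p) and 10.1 kcal/mol at ωB97M-V/def2-TZVP.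

Each of these has to be held against the level that made the geometries, one at a time. The first comparison: going from B3LYP-D3(BJ)/def2-SVP to PBE0-D3(BJ)/def2-SVP//B3LYP-D3(BJ)/def2-SVP, in electronic energy in the gas phase, moves the barrier, counted from the separated molecules, by 0.5 kcal/mol: the two values count as about the same. Next, going from B3LYP-D3(BJ)/def2-SVP to ωB97X-D/6-311+G(d,p)//B3LYP-D3(BJ)/def2-SVP, in electronic energy in the gas phase, raises the barrier, counted from the separated molecules, by 6.0 kcal/mol. And the last comparison: going from B3LYP-D3(BJ)/def2-SVP to M06-2X/def2-TZVP//B3LYP-D3(BJ)/def2-SVP, in electronic energy in the gas phase, raises the barrier, counted from the separated molecules, by 8.8 kcal/mol.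

One question remains: where does the step lead, and between which two states is that reckoned?

The step ends with a reaction energy of -43.6 kcal/mol at ωB97M-V/def2-TZVP//B3LYP-D3(BJ)/def2-SVP in the gas phase, in electronic energy, between the minima at the two ends of the path. The same path also has a reaction energy of -37.6 kcal/mol at B3LYP-D3(BJ)/def2-SVP in the gas phase, in electronic energy, between the minima at the two ends of the path. Its companion figure is a reaction energy of -52.6 kcal/mol at ωB97M-V/def2-TZVP//B3LYP-D3(BJ)/def2-SVP in the gas phase, in electronic energy, between the separate, relaxed molecules of the two sides.

The blind forecast of -45.0 kcal/mol for the reaction energy in electronic energy between the separate, relaxed molecules of the two sides at ωB97M-V/def2-TZVP//B3LYP-D3(BJ)/def2-SVP in the gas phase came out 7.6 kcal/mol too high.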